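The reactant `O=C(C(F)(F)F)[C:6](=[CH2:7])[CH2:8][O:5][C:2]#[N:9]` has the alkene carbon C6 at its centre. C6 is double-bonded to the terminal methylene C7 and single-bonded to the methylene C8, and its third bond goes to a ketone carbonyl that bears a trifluoromethyl group. C8 carries O5, and O5 carries the cyano group, in which C2 is triple-bonded to N9.

The step as drawn is `O=C(C(F)(F)F)[C:6](=[CH2:7])[CH2:8][O:5][C:2]#[N:9]>>O=C(C(F)(F)F)[C:6]([CH2:7][N:9]=[C:2]=[O:5])=[CH2:8]`. The new bond N9-C7 forms and O5-C8 breaks. In the drawing, C2-O5 rises to a double bond, C8-C6 rises to a double bond and C6-C7 drops to a single bond, while N9-C2 goes from triple to double. At the transition state the reacting atoms form a ring of six atoms. As drawn, from left to right, this step is a [3,3]-sigmatropic rearrangement of an allylic cyanate or thiocyanate to an isocyanate or isothiocyanate.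

From these structures one would expect a single cyclic transition state with no intermediate, and so one stage and one barrier. The forecaster argued that the isocyanate would be much more stable than the cyanate, so a strongly exothermic step should reach an early transition state. The forecaster reasoned that the ketone on C6 would withdraw electron density from the alkene and weaken the push of C7 toward N9, probably mistaking the direction of that push, since C7 is the electrophilic β carbon of an enone and N9 is the likelier donor. It concluded that cleavage of O5-C8 would run ahead of formation of N9-C7. The forecaster thought that an allyl fragment with partial positive charge would gain only modest stabilisation from the electron-poor ketone (a mistaken premise, since this group destabilises such a charge), and that this would keep the barrier from being very small.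

Unless something else is named, an energy here is an electronic energy at B3LYP-D3(BJ)/def2-SVP in the gas phase and a barrier is counted from the minimum at the reactant end of the path. Bond orders are Wiberg bond orders in the IAO basis.

Where does the transition state lie? The transition state comes at 34% of the stretch of the path in which the bonds change. For the pair N9-C7 and O5-C8, once 34% of the stretch of the path in which the bonds change lies behind, the electronic energy at B3LYP-D3(BJ)/def2-SVP in the gas phase has come to 15.5 kcal/mol above the minimum at the reactant end of the path; N9-C7 measures 2.27 Å (bond order 0.24), O5-C8 measures 1.94 Å (0.41).

How high is the climb? The calculation gives an 18.6 kcal/mol barrier in electronic energy above the minimum at the reactant end of the path at ωB97M-V/def2-TZVP//B3LYP-D3(BJ)/def2-SVP in the gas phase. The profile along the path itself has a 15.5 kcal/mol barrier in electronic energy above the minimum at the reactant end of the path at B3LYP-D3(BJ)/def2-SVP in the gas phase. The blind forecast of 22.0 kcal/mol for the barrier in electronic energy above the minimum at the reactant end of the path at B3LYP-D3(BJ)/def2-SVP in the gas phase was 6.5 kcal/mol too high.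

On the position of the saddle point, the blind forecast that the transition state would be early holds: the two forming and breaking bonds have made 38% of their change in bond order at the transition state, on average: by that measure (under 40% early, over 60% late) it is early; where it lies on the way, in per cent of the stretch, is another measure.

Do O5-C8 and N9-C7 change together or one after the other? The blind forecast that O5-C8 would change before N9-C7 along the path has the numbers leaning in its favour: they put O5-C8 ahead, though not by enough on every measure for a firm call. At the transition state, O5-C8 is further along than N9-C7.

As for the course of the whole path, the blind forecast that the path would run in one stage holds: along the path the bonds change in one stage.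

Then, for N9-C7 and O5-C8, once 75% of the stretch of the path in which the bonds change lies behind, the electronic energy at B3LYP-D3(BJ)/def2-SVP in the gas phase has come to 2.4 kcal/mol below the minimum at the reactant end of the path; N9-C7 measures 1.72 Å (bond order 0.74), O5-C8 measures 2.38 Å (0.07). From the point at 75% of that stretch the energy has 27.5 kcal/mol yet to fall to the minimum at the product end of the path. The step has a reaction energy of -29.9 kcal/mol in electronic energy between the minima at the two ends of the path at B3LYP-D3(BJ)/def2-SVP in the gas phase.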